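`CC(C)C[C:6](=[O:10])[CH:8]=[C:4]=[O:2].CO[C:9]#[CH:1]>>CO[c:9]1[o:10][c:6](CC(C)C)[cH:8][c:4](=[O:2])[cH:1]1`

`CC(C)C[C:6](=[O:10])[CH:8]=[C:4]=[O:2].C[C:9]#[CH:1]>>CC(C)C[c:6]1[o:10][c:9](C)[cH:1][c:4](=[O:2])[cH:8]1`

Each of the two reactions drawn here, read from left to right, is a [4+2] cycloaddition of an alpha-oxoketene with an alkyne to a 4H-pyran-4-one.

Same in both members: the alpha-oxoketene partner, an open chain in which the ketone carbon C6 carries O10 and an isobutyl group. C6 is joined to C8, which bears one hydrogen and is double-bonded to the ketene carbon C4, itself double-bonded to O2. The other partner is a terminal alkyne, with hydrogen on C1 and the varied group on C9. Both reactions join the two molecules at the same atoms: O10-C9 forms and C4-C1 forms, two new bonds that close a six-membered ring of O10, C9, C1, C4, C8 and C6. No atom leaves and no bond breaks outright. Within the ring, C6-C8 rises to a double bond, O10-C6 drops to a single bond, C8-C4 drops to a single bond, and the triple bond C9-C1 ends up double. O2 stays on C4 as the ring carbonyl. The changed group sits directly on C9, an atom that gains a bond: the methoxy member has a methoxy group there, attached through its oxygen, and the methyl member has a methyl group. Each product keeps the isobutyl group on C6 and the changed group on C9, with O10 between those two carbons.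

For either member a barrier is the height above the separated molecules; the kind of energy and the medium stay the same throughout: electronic energy, in the gas phase; two barriers that lie 1.0 kcal/mol or less apart count as too close to call; the geometries come from B3LYP-D3(BJ)/def2-SVP for both levels.

The methoxy member's barrier stands at 8.9 kcal/mol and the methyl member's at 18.3 kcal/mol at B3LYP/def2-SVP: the two lie 9.4 kcal/mol apart, and the methoxy member has the lower barrier.

At B3LYP-D3(BJ)/def2-SVP, the methoxy member has a barrier of 3.4 kcal/mol and the methyl member one of 12.2 kcal/mol: the methoxy member has the lower one, by 8.8 kcal/mol.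

From B3LYP/def2-SVP to B3LYP-D3(BJ)/def2-SVP the methoxy member's barrier moves by -5.5 kcal/mol and the methyl member's by -6.1 kcal/mol; the gap between the two, counted as the methyl member's barrier less the methoxy member's, changes from +9.4 kcal/mol to +8.8 kcal/mol, by 0.6 kcal/mol.

Over 299 counted pairs, made of 216 reactions of this class, the same change of level moves a barrier by 5.7 kcal/mol in the median and a pair's gap by 0.3 kcal/mol, sizes without sign; eight of ten gaps move by 0.6 kcal/mol or less; among the 177 pairs with a called gap at B3LYP/def2-SVP the order is the same at B3LYP-D3(BJ)/def2-SVP for 172, the other way round for none and too close to call for 5; this pair is among those counted.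

Turning to a further pair of the class, carry the gap over from B3LYP/def2-SVP to B3LYP-D3(BJ)/def2-SVP unchanged and allow 0.6 kcal/mol, which covers eight cases of ten; the barriers themselves move at least twice as far: 5.7 kcal/mol in the median against 0.3 kcal/mol; none of these numbers says how accurate either level is.

This pair's own move of the gap, 0.6 kcal/mol, lies within the 0.6 kcal/mol of eight in ten; the order of the two holds, with the methoxy member the lower at B3LYP/def2-SVP as at B3LYP-D3(BJ)/def2-SVP.

How often such an estimate holds was counted on some computed cases of the class; for further cases it may hold less often.

B3LYP-D3(BJ)/def2-SVP puts the barriers too low: on the same geometries ωB97M-V/def2-TZVP gives 10.5 kcal/mol for the methoxy member and 20.1 kcal/mol for the methyl member.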